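`COC(=O)c1ccc([C:4](=[CH2:1])[N-:3][N+:6]#[C:2]C)cc1>>COC(=O)c1ccc([C:4]2=[N:3][N:6]=[C:2](C)[CH2:1]2)cc1`

`C[C:4](=[CH2:1])[N-:3][N+:6]#[C:2]C>>C[C:4]1=[N:3][N:6]=[C:2](C)[CH2:1]1`

Taken from left to right as drawn, the one reaction is a 1,5-electrocyclisation of an N-vinyl nitrile imine and so is the other.

Both members are built on the same chain of five atoms, C1, C4, N3, N6 and C2, with a methyl group on C2. On the left-hand side of each reaction that chain is open. The terminal methylene carbon C1 is double-bonded to C4, and C4 is single-bonded to N3, which carries the negative charge. N3 is bonded to N6, which carries the positive charge, and N6 is triple-bonded to C2. On the right-hand side the two ends of the chain are joined, giving a five-membered ring with no formal charges. C2-C1 is the new bond, and it closes the ring. C4-C1 drops to a single bond, which leaves C1 as a ring methylene. N3-C4 rises to a double bond. C2-N6, a triple bond on the left, is a double bond on the right.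

The one group changed from member to member stands on C4. In the 4-(methoxycarbonyl)phenyl member it is a benzene ring bonded to C4 through one ring carbon, with a methyl ester at the para position. In the methyl member it is a methyl group. On both sides of each reaction this group is attached directly to C4, an atom whose bonds change; on the right-hand side C4 is a ring atom. The ester of the 4-(methoxycarbonyl)phenyl member stands further off, on the benzene ring.

The reaction energies compared are electronic ones, from the single level B3LYP-D3(BJ)/def2-SVP; structures are not part of the comparison: reactants and products are the gas-phase ones in both media; a difference of 1.0 kcal/mol or less is too close to call; above that, the lower reaction energy is the more negative or less positive one; right-hand side less left-hand side, taken between the reactant and the product, each at its lowest located minimum: that is either member's reaction energy.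

The 4-(methoxycarbonyl)phenyl member has a reaction energy of -41.3 kcal/mol in the gas phase, the methyl member one of -39.9 kcal/mol: a difference of 1.4 kcal/mol, and the 4-(methoxycarbonyl)phenyl member lies lower.

The 4-(methoxycarbonyl)phenyl member's reaction energy in a conductor-like polarizable continuum model of acetonitrile amounts to -44.2 kcal/mol, the methyl member's to -44.2 kcal/mol: to the tenth the two values agree, too close to call.

Run the methyl member's reaction forwards and the 4-(methoxycarbonyl)phenyl member's backwards, on paper: the energy of that exchange is the methyl member's reaction energy less the 4-(methoxycarbonyl)phenyl member's.

The 4-(methoxycarbonyl)phenyl member's reaction energy shifts by -2.9 kcal/mol between the gas phase and the conductor-like model of acetonitrile; the methyl member's shifts by -4.3 kcal/mol; the difference between the two changes by 1.4 kcal/mol, from +1.4 kcal/mol to 0.0 kcal/mol.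

From 59 reactions of this class 86 pairs were formed and counted: the median shift of a reaction energy is 3.5 kcal/mol in size, the median change of a difference 0.5 kcal/mol; eight in ten differences change by 1.0 kcal/mol or less; of 54 pairs with a lower member in the gas phase, that member is still the lower in the conductor-like model of acetonitrile in 44, the other one in none, and the call is too close in 10; this pair is part of that count.

If a further pair from the class is to be judged, no correction is applied: the difference in the gas phase is taken over in the conductor-like model of acetonitrile, and eight times out of ten that misses by 1.0 kcal/mol or less; in 44 of the 54 ranked pairs the lower member stays the same; single reaction energies are shifted at least twice as much, 3.5 kcal/mol against 0.5 kcal/mol in the median; the counts compare one setting with the other and give no verdict on the continuum model.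

Carried over unchanged, this pair's difference would be off by 1.4 kcal/mol, outside the 1.0 kcal/mol allowed; and a ranking is possible in the gas phase (the 4-(methoxycarbonyl)phenyl member lower) but not in the conductor-like model of acetonitrile.

How often such an estimate holds was counted on some computed cases of the class; for further cases it may hold less often.

On the same geometries the more reliable ωB97M-V/def2-TZVP gives gas-phase reaction energies of -51.7 kcal/mol for the 4-(methoxycarbonyl)phenyl member and -50.8 kcal/mol for the methyl member.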